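`CC[S:2]([CH2:5][CH3:9])=[N:1]S(=O)(=O)C(F)(F)F`

What changes in this step, atom by atom, and what does the calculation say about it?

Let us go through it slowly, starting with the groups. Sulfur S2 carries two ethyl groups and a double bond to N1, and N1 bears a trifluoromethylsulfonyl group: `CC[S:2]([CH2:5][CH3:9])=[N:1]S(=O)(=O)C(F)(F)F>>[CH2:9]=[CH2:5].CC[S:2][NH:1]S(=O)(=O)C(F)(F)F`.

As drawn, from left to right, this step is a syn elimination of a sulfilimine over five centres, the nitrogen taking the beta hydrogen, giving an alkene and a sulfenamide.

On the left, C5 is the methylene carbon of the labelled ethyl group, bonded directly to S2. C9 is the methyl carbon next to it, and H9 is one of its three hydrogens. The sulfonyl sulfur on N1 carries two oxygen atoms and the trifluoromethyl group. Now compare the two sides. H9-C9 breaks and C5-S2 breaks, while H9-N1 is the new bond, with H9 passing from carbon to nitrogen. C9-C5 rises to a double bond. The bond between sulfur and nitrogen is drawn double on the left and single on the right. The right side holds two separate molecules. One is ethene, `[CH2:9]=[CH2:5]`, built from C5 and C9, each a methylene end. The other is the sulfenamide `CC[S:2][NH:1]S(=O)(=O)C(F)(F)F`, in which S2 carries one ethyl group and N1 carries the former H9 and the trifluoromethylsulfonyl group.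

By reaction energy is meant the difference between the separate, relaxed molecules of the two sides; all energies are electronic energies in the gas phase; the geometries come from B3LYP-D3(BJ)/def2-SVP and stay the same at both levels.

From M06-2X/def2-TZVP to ωB97M-V/def2-TZVP this step's reaction energy goes from 10.2 kcal/mol to 11.0 kcal/mol; that is a shift of +0.8 kcal/mol.

For this class (95 counted steps), the shift has a median of +1.0 kcal/mol, eight of ten from +0.6 kcal/mol to +1.4 kcal/mol; this step is among those counted and lies inside that span.

On a further step of the class, add 1.0 kcal/mol to the value at M06-2X/def2-TZVP, and the result estimates that step's reaction energy at ωB97M-V/def2-TZVP, usually to within 0.4 kcal/mol, that span's farthest reach from its median; such a margin covers the move from one level to the other and says nothing of the error left at the second.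

Applied to this step, the rule turns 10.2 kcal/mol into 11.2 kcal/mol (plus 1.0 kcal/mol), where ωB97M-V/def2-TZVP gives 11.0 kcal/mol; the two values lie 0.2 kcal/mol apart, inside the margin; the rule aside, 0.8 kcal/mol separates the value at M06-2X/def2-TZVP from the value at ωB97M-V/def2-TZVP.

How often such an estimate holds was counted on some computed cases of the class; for further cases it may hold less often.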